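A: The forecaster saw the structures, the bonds that change, the level and the medium. It saw no number of the calculation.

B: What does the drawing hold?

A: The step is `[H]/N=[C:9](\[O:6]C)[CH2:3][CH:4]=C>>N=[C:9]=[CH2:3].C=[CH:4][O:6]C`. C4-O6 forms, while C3-C4 and C9-O6 break. C3 stays on C9, and C3-C9 rises to a double bond. The two products are `C=C=N` and `C=COC`.

B: Which ring do the reacting atoms make?

A: C9, C3, C4 and O6 form a ring of four atoms at the transition state.

B: What did the forecaster make of that?

A: The forecaster reasoned that this would be a four-centre shift of the methoxy oxygen from C9 to C4. The forecaster argued that such a path should get poor help from orbital overlap. It thought the oxygen lone pairs might soften that only somewhat.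

B: And the energy balance?

A: The forecaster judged that a strong carbon-carbon bond and a stabilized carbon-oxygen bond would be traded for a weaker pair of products. It concluded that the step should be endothermic. The forecaster reasoned that a four-centre path and an endothermic balance should together set the barrier.

B: And the geometry?

A: The forecaster expected both carbon-oxygen distances to be long and similar at the transition state. It expected the breaking one to be a little shorter than the forming one. The forecaster concluded that the transition state should be central, with bonds only partially made.

B: Now the calculation. What does the step cost?

A: What follows is electronic energy at ωB97M-V/def2-TZVP on geometries from B3LYP-D3(BJ)/def2-SVP in the gas phase wherever nothing else is named, with each barrier counted from the minimum at the reactant end of the path. The step comes with a reaction energy in electronic energy between the minima at the two ends of the path at ωB97M-V/def2-TZVP//B3LYP-D3(BJ)/def2-SVP in the gas phase that comes to 35.6 kcal/mol. Next comes a barrier in electronic energy above the minimum at the reactant end of the path at ωB97M-V/def2-TZVP//B3LYP-D3(BJ)/def2-SVP in the gas phase that comes to 99.9 kcal/mol. The blind forecast of 55.0 kcal/mol for the barrier in electronic energy above the minimum at the reactant end of the path at ωB97M-V/def2-TZVP//B3LYP-D3(BJ)/def2-SVP in the gas phase came out 44.9 kcal/mol too low.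

B: What about the new carbon-oxygen bond?

A: The optimised structures have C4-O6 measuring 1.36 Å at the product end of the path and C4-O6 measuring 1.61 Å at the transition state. The forecast of 2.05 Å for C4-O6 came out 0.44 Å too long.

B: And the other carbon-oxygen bond?

A: Here the calculation sets C9-O6 measuring 1.36 Å at the reactant end of the path beside C9-O6 measuring 2.08 Å at the transition state. The forecast of 1.90 Å for C9-O6 came out 0.18 Å too short.

B: What of the carbon-carbon bond that breaks?

A: The computed path has C3-C4 measuring 1.51 Å at the reactant end of the path and C3-C4 measuring 1.64 Å at the transition state.

B: How do the atoms and bonds look in terms of charge and bonding?

A: Charges are IAO charges and bond orders are Wiberg bond orders in the IAO basis, at B3LYP-D3(BJ)/def2-SVP. On C4 the calculation has a charge of -0.11 e on C4 at the reactant end of the path and a charge of 0.07 e on C4 at the transition state. Oxygen O6 carries a charge of -0.34 e on O6 at the reactant end of the path and a charge of -0.43 e on O6 at the transition state. The transition state carries a bond order of 0.64 for C4-O6, a bond order of 0.27 for C9-O6 and a bond order of 0.80 for C3-C4. Alongside these stands a bond order of 1.16 for C3-C9.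

B: How far has each bond come?

A: C4-O6 has made 61% of its change in bond order, and C9-O6 has made 75% of its change in bond order. C3-C4 has made 21% of its change in bond order. On average the three forming and breaking bonds stand at 52% of their change in bond order, with a synchronicity of 0.70 at the transition state.

B: Does the path pause on the way?

A: The path runs in one stage. Along the path C3-C4 lags behind C4-O6, and along the path C3-C4 lags behind C9-O6.

B: Where does that leave the transition state?

A: The blind forecast that the transition state would be central holds: this is a central transition state.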